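The bonds to be made and broken are named by the labels in `Fc1cccc([C:8]#[N+:3][O-:5])c1.C/[CH:4]=[CH:2]/C=O>>C[C@@H:4]1[C:8](c2cccc(F)c2)=[N:3][O:5][C@H:2]1C=O`: C8-C4 and O5-C2 are made, and no bond is broken outright. The step drawn here, read from left to right, is a 1,3-dipolar cycloaddition of a nitrile oxide to an alkene. One reactant, `[O-:5][N+:3]#[C:8]c1cccc(F)c1`, carries the chain C8, N3, O5: C8 is triple-bonded to N3, N3 bears a positive formal charge, and O5, singly bonded to N3, bears a negative one. The only other substituent on C8 is a phenyl ring with a fluorine atom meta to the point of attachment. The other reactant, `C/[CH:4]=[CH:2]/C=O`, is an unsaturated aldehyde with a carbon-carbon double bond between C4 and C2, drawn trans. C4 bears a methyl group and one hydrogen, and C2 bears the formyl group and one hydrogen. In the step, C8-N3 drops to a double bond and C4-C2 drops to a single bond. The product, `C[C@@H:4]1[C:8](c2cccc(F)c2)=[N:3][O:5][C@H:2]1C=O`, is a five-membered ring that runs through C4, C8, N3, O5 and C2, and neither N3 nor O5 carries a formal charge in it. The formyl group stands on the ring carbon bound to O5, the methyl group on the ring carbon bound to C8. C8 has two neighbours in the reactant and three in the product. C4 and C2 each have four different substituents in the product, and both are stereocentres with the configurations drawn. One level serves throughout, B3LYP-D3(BJ)/def2-SVP, and the energies are electronic; as its zero a barrier has the separated molecules; the geometries are those optimised in the gas phase, and a solvent model enters by single-point energies on them. For this step a barrier of 8.0 kcal/mol in the gas phase stands beside one of 9.0 kcal/mol in a conductor-like polarizable continuum model of toluene; that makes a shift of +1.0 kcal/mol. Looking at all 1,540 counted steps of this class, a median shift of +0.9 kcal/mol is found, and a span of +0.5 kcal/mol to +1.5 kcal/mol for eight of ten; this step is one of the counted; it lies within that span. If a further step of this class is in question, the barrier in the gas phase plus 0.9 kcal/mol serves as the estimate of the one in the conductor-like model of toluene; the margin that goes with the estimate is 0.6 kcal/mol, the farthest that the span runs from its median; the margin speaks of the shift alone and leaves open whether the continuum model is right; the margin of this class is larger than half of its median shift (0.6 kcal/mol against 0.9 kcal/mol): in eight of ten counted steps the barrier shifts the same way, by +0.5 kcal/mol at one end and +1.5 kcal/mol at the other. Carried out on this step, the rule gives 8.0 kcal/mol plus 0.9 kcal/mol, that is 8.9 kcal/mol, and the calculation in the conductor-like model of toluene has 9.0 kcal/mol, a distance of 0.1 kcal/mol, inside the margin; the barrier in the gas phase, left as it is, lies 1.0 kcal/mol from the value computed in the conductor-like model of toluene.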